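What happens, bond by bond, when these two molecules react, as in `C[C:3](C)=[O+:9][O-:7].O=[N+]([O-])c1cccc(C[NH2:4])c1>>C[C:3](C)([O:9][OH:7])[NH:4]Cc1cccc([N+](=O)[O-])c1`?

Start with the groups on the reacting atoms. C3 carries two methyl groups and a double bond to O9; O9 bears a formal plus charge and a single bond to O7, which bears a formal minus charge. N4 is the nitrogen of an amino group that holds H4 and a second hydrogen, and a methylene links it to a benzene ring with a nitro group in the meta position. Partner A is `C[C:3](C)=[O+:9][O-:7]`, which bears C3, O7 and O9, and partner B is `[NH2:4]Cc1cccc([N+](=O)[O-])c1`, which bears H4 and N4. As drawn, from left to right, this step is an addition of an N-H bond across a carbonyl oxide.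

Now the drawn changes. C3-N4 forms, O7-H4 forms and N4-H4 breaks, and C3-O9 drops to a single bond. H4 moves from N4 to O7 in the same step. Several things stay open. How long are these bonds at the transition state? Do the attack on carbon and the transfer of hydrogen run in sequence or in concert? Which partner gives electrons, and what does it cost to bend each one into shape?

Take the lengths. The optimised saddle point has C3-N4 at 2.07 Å and O7-H4 at 1.80 Å and N4-H4 at 1.05 Å at the transition state. For scale, the path holds N4-H4 measuring 1.03 Å at the reactant end of the path, C3-N4 measuring 1.47 Å at the product end of the path and O7-H4 measuring 0.98 Å.

To follow each bond we need a second measure: the bond orders are of Wiberg's kind, in the IAO basis and the charges are IAO charges, at B3LYP-D3(BJ)/def2-SVP. Here C3-N4 stands at 36% of its change in bond order at the transition state, while O7-H4 stands at 8% of its change in bond order. For the bond that breaks, N4-H4 stands at 9% of its change in bond order. On average the three forming and breaking bonds stand at 17% of their change in bond order, and this is an early transition state.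

And the sequence? Along the path O7-H4 lags behind C3-N4, and along the path C3-N4 changes before N4-H4. Along the path O7-H4 and N4-H4 change together, and along the path the bonds change in one stage.

Which partner gives electrons? Partner B has given up 0.20 e of charge at the transition state, and partner A has taken up 0.20 e of charge at the transition state.

Now the energies. The setting, unless another is named: electronic energy, ωB97M-V/def2-TZVP//B3LYP-D3(BJ)/def2-SVP, the gas phase, with a barrier measured from the complex of the two partners. What does the bending cost? The electronic distortion energy of partner B at B3LYP-D3(BJ)/def2-SVP in the gas phase, 5.8 kcal/mol, is smaller than that of partner A, 16.1 kcal/mol. Set against that cost, the two bent partners show an electronic interaction energy of -27.6 kcal/mol between the two distorted partners at the transition state at B3LYP-D3(BJ)/def2-SVP in the gas phase.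

How high is the climb, then? The calculation gives a 7.0 kcal/mol barrier at ωB97M-V/def2-TZVP//B3LYP-D3(BJ)/def2-SVP in the gas phase, in electronic energy, above the complex of the two partners. And where does the step end? The path finishes with a reaction energy of -32.5 kcal/mol at ωB97M-V/def2-TZVP//B3LYP-D3(BJ)/def2-SVP in the gas phase, in electronic energy, between the minima at the two ends of the path.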